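The first reaction is `[H]/[N:1]=[CH:7]/O[NH2:4]>>[O+](=[CH:7]/[NH2:1])/[NH-:4]`, and the second reaction is `[H]/N=N/[N:10]1[O:6][CH:11]1N>>[H]/N=N/[N:10]([O-:6])[CH:11]=[NH2+]`. They share no molecule. Each is taken in turn, starting from the drawn structures.

What goes into the first reaction is `[H]/[N:1]=[CH:7]/O[NH2:4]`, an open chain of four heavy atoms. At one end of it stands N1, an imine nitrogen that carries one hydrogen and is double-bonded to C7. C7 bears one hydrogen of its own and a single bond to the oxygen. The oxygen in turn is bonded to N4, an amino nitrogen with two hydrogens, one of which is H4. The change is a transfer of H4 from one end of the chain to the other: N4-H4 breaks, and N1-H4 forms. C7-N1 drops to a single bond. In the product `[O+](=[CH:7]/[NH2:1])/[NH-:4]`, N1 has become an amino nitrogen with two hydrogens, the oxygen is drawn with a double bond to C7 and a positive formal charge, and N4 keeps one hydrogen and bears a negative formal charge. The heavy atoms stay linked in the same sequence throughout. What is new at the end is the place of one hydrogen and a pair of opposite formal charges on neighbouring atoms, in a molecule that remains neutral overall. How high is the barrier to this transfer, and what becomes of it between electronic energy and free energy?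

All barriers here stand at ωB97M-V/def2-TZVP on geometries from B3LYP-D3(BJ)/def2-SVP in the gas phase; each barrier is counted from the minimum at the reactant end of the path. Temperature 298.15 K; zero-point and thermal terms from the frequencies at B3LYP-D3(BJ)/def2-SVP. For the first reaction, in kcal/mol: 32.7 in electronic energy, 30.0 with zero-point energy, 29.6 as an enthalpy, 30.6 as a free energy (harmonic, 1 atm), 30.6 as a free energy (low modes after Grimme, 1 M).

The second reaction starts from `[H]/N=N/[N:10]1[O:6][CH:11]1N`. This molecule holds a three-membered ring made of one nitrogen, one oxygen and one carbon. The ring atoms are N10, O6 and C11. N10 carries, outside the ring, a chain of two further nitrogens joined by a double bond, the outer one bearing a hydrogen. C11 carries one hydrogen and an amino group. One bond is marked for change in the drawing: C11-O6 breaks, and with it the ring opens. In the product `[H]/N=N/[N:10]([O-:6])[CH:11]=[NH2+]`, O6 stays on N10 and bears a negative formal charge, while C11 is drawn with a double bond to the former amino nitrogen, which now bears the positive formal charge and keeps both of its hydrogens. The chain of two nitrogens on N10 is drawn alike on both sides of the arrow. Every hydrogen stays on the atom that held it at the start. What does the same sequence of five energies look like for this ring opening?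

From electronic energy to free energy, the second reaction's barrier in kcal/mol reads 30.1, 29.5 (zero-point energy added), 29.2 (enthalpy), 29.8 (free energy, harmonic, 1 atm), 29.7 (free energy, low modes after Grimme, 1 M).

Read off the drawings, the two cases have several things in common. Both reactants are small neutral molecules built from carbon, nitrogen, oxygen and hydrogen, both contain a nitrogen-oxygen single bond that is still there in the product, and both products are drawn with one positive and one negative formal charge. They also differ in many respects. One reactant is an open chain and the other holds a ring; one product has its positive charge on oxygen and its negative charge on nitrogen, the other the reverse; one reaction makes a new bond and the other only parts with one. On which count do the two differ for the present purpose, and in what are they alike?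

One or more of the bonds that form or break in the first reaction end at a hydrogen atom, in the second reaction none does; both start from one molecule and end as one. What does the zero-point energy do to each barrier? In the calculation, adding zero-point energy moves the first reaction's barrier by -2.7 kcal/mol and the second reaction's by -0.6 kcal/mol: the first reaction's step is the lower by 2.1 kcal/mol. And the step from enthalpy to free energy? From enthalpy to free energy (harmonic, 1 atm) the first reaction's barrier shifts by +1.0 kcal/mol and the second's by +0.6 kcal/mol: the two steps are about the same. Where do the two zero-point steps stand among other computed reactions of their own kind? For the hydrogen transfer, the first reaction's zero-point step, -2.7 kcal/mol, lies between the first and the last tenth of the 2,900 computed reactions from one molecule with a hydrogen among the atoms whose bonds form or break: median -3.7 kcal/mol, first and last tenth -5.5 kcal/mol and -2.6 kcal/mol. -0.6 kcal/mol is the second reaction's zero-point step; the 4,051 computed reactions from one molecule with no hydrogen among the atoms whose bonds form or break have a median of -1.8 kcal/mol, with the first tenth at -3.3 kcal/mol and the last at -0.8 kcal/mol: it lies above the last. The fifth kind of energy also moves the standard state. A move of the standard state from 1 atm to 1 M changes neither free-energy barrier: one species goes in and one saddle point comes out in each reaction. Which barrier stands above the other, and by what gap at the two ends of the sequence? For this pair, the first reaction's barrier is the higher in both: by 2.6 kcal/mol in electronic energy and by 0.9 kcal/mol in free energy (low modes after Grimme, 1 M), a gap narrower by 1.7 kcal/mol. How does the pair sit among pairs of its kind? Here the zero-point step is the lower where a hydrogen is among the atoms whose bonds form or break, as in 81 of 100 pairs of this kind.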